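I read the drawing: `C1CC1[N+:9](=[CH2:4])[O-:6].COC[N:3]=[CH2:7]>>COC[N:3]1[CH2:4][N:9](C2CC2)[O:6][CH2:7]1`. A cyclopropyl ring sits on N9, which carries the positive formal charge. N9 also holds O6, which carries the negative formal charge, and the methylene carbon C4. On the other molecule, a methoxymethyl group sits on N3, and N3 is double-bonded to the methylene carbon C7. Each of the two reacting carbons bears only hydrogens beside its bond to nitrogen.

As drawn, from left to right, this step is a 1,3-dipolar cycloaddition of a nitrone to an imine.

Two bonds form: C4-N3 and O6-C7. C4-N9 drops to a single bond. N3-C7 drops to a single bond. The drawn product holds a ring of five atoms: N3, C4, N9, O6 and C7. The cyclopropyl ring stays on N9, and the methoxymethyl group stays on N3.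

That much I can read. The height of the climb I cannot read. How high does the saddle point stand above the two separated molecules? Is that one number or several? What happens to it when I change the kind of energy? I take these in order.

What follows is electronic energy at ωB97M-V/def2-TZVP on geometries from B3LYP-D3(BJ)/def2-SVP in the gas phase wherever nothing else is named, with each barrier counted from the separated molecules. On that footing, the calculation gives a barrier of 8.4 kcal/mol in electronic energy above the separated molecules at ωB97M-V/def2-TZVP//B3LYP-D3(BJ)/def2-SVP in the gas phase.

Next, the step has a barrier of 10.4 kcal/mol in electronic energy with zero-point energy above the separated molecules at ωB97M-V/def2-TZVP//B3LYP-D3(BJ)/def2-SVP in the gas phase. Then the step carries a barrier of 9.7 kcal/mol in enthalpy above the separated molecules at ωB97M-V/def2-TZVP//B3LYP-D3(BJ)/def2-SVP in the gas phase.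

I move on. The barrier that enters the rate constant is the difference between the transition state and the separated reactants in their standard state, with thermal and entropy terms included. For this step I write down a barrier of 23.1 kcal/mol in free energy (harmonic, 1 atm) above the separated molecules at ωB97M-V/def2-TZVP//B3LYP-D3(BJ)/def2-SVP in the gas phase. Then I change the treatment of the low modes. The step now has a barrier of 23.7 kcal/mol in free energy (low modes after Grimme, 1 atm) above the separated molecules at ωB97M-V/def2-TZVP//B3LYP-D3(BJ)/def2-SVP in the gas phase.

One choice remains, the standard state. With harmonic modes, I note a barrier of 21.2 kcal/mol in free energy (harmonic, 1 M) above the separated molecules at ωB97M-V/def2-TZVP//B3LYP-D3(BJ)/def2-SVP in the gas phase. With the low modes after Grimme, I note a barrier of 21.8 kcal/mol in free energy (low modes after Grimme, 1 M) above the separated molecules at ωB97M-V/def2-TZVP//B3LYP-D3(BJ)/def2-SVP in the gas phase.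

Where does the step lead? The path has a reaction energy in electronic energy between the minima at the two ends of the path at B3LYP-D3(BJ)/def2-SVP in the gas phase that comes to -13.5 kcal/mol. The path also has a reaction energy in electronic energy between the minima at the two ends of the path at ωB97M-V/def2-TZVP//B3LYP-D3(BJ)/def2-SVP in the gas phase that comes to -18.5 kcal/mol.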